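`Br[C:1]([CH:9]=[CH2:3])=[CH2:7].c1cc(C[CH:6]=[O:4])co1`

Notes to self on this pair. The group that differs sits on C1: bromine in `Br[C:1]([CH:9]=[CH2:3])=[CH2:7]`, a formyl group in `O=C[C:1]([CH:9]=[CH2:3])=[CH2:7]`. C1 is bonded to C7 on one side and to C9 on the other, and C9 is bonded to C3. The partner in both members is `c1cc(C[CH:6]=[O:4])co1`, where the aldehyde carbon C6 carries the oxygen O4 and a methylene that leads to the furan ring. The whole reaction, drawn for the bromo member, is `Br[C:1]([CH:9]=[CH2:3])=[CH2:7].c1cc(C[CH:6]=[O:4])co1>>Br[C:1]1=[CH:9][CH2:3][C@@H:6](Cc2ccoc2)[O:4][CH2:7]1`. Two bonds form, C3-C6 and C7-O4. C1 forms no new bond itself, but it stands right next to C7, which does. C9-C1 rises to a double bond. C3-C9 drops to a single bond, C1-C7 drops to a single bond, and C6-O4 drops to a single bond. Both members are taken on the exo path, with the reacting atoms in a six-membered ring.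

From the structures alone, the forecaster pictured C3 attacking C6, with the diene end as nucleophile and the carbonyl carbon as electrophile. It expected bromine to keep the diene nucleophilic at C3. The forecaster argued that a formyl group would drain density from the whole diene and weaken C3 as a nucleophile. It reasoned that the formyl group would also conjugate with the diene in the reactant, and that part of this would be lost on the way to the transition state. The forecaster concluded that the bromo member would have the lower barrier, and it guessed a size for the gap.

Here the level is ωB97M-V/def2-TZVP//B3LYP-D3(BJ)/def2-SVP in the gas phase, energies are told in electronic energy and a barrier is measured from the separated molecules, save where something else is named. The blind forecast that the bromo member would have the lower barrier does not hold: the barrier in electronic energy above the separated molecules at ωB97M-V/def2-TZVP//B3LYP-D3(BJ)/def2-SVP in the gas phase for the formyl member, 21.4 kcal/mol, is lower than that for the bromo member, 26.3 kcal/mol. On the size of the gap, the blind forecast of 2.5 kcal/mol for the gap by which the bromo member would lie below the other, both barriers taken in electronic energy above the separated molecules at ωB97M-V/def2-TZVP//B3LYP-D3(BJ)/def2-SVP in the gas phase, came out 7.4 kcal/mol too large. Going from bromine to formyl on C1, the barrier in electronic energy above the separated molecules at ωB97M-V/def2-TZVP//B3LYP-D3(BJ)/def2-SVP in the gas phase of the formyl member lies 4.9 kcal/mol below that of the bromo member.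

Now the transition state of each member. The changed group stands next to C7. Next to ask about: C7-O4, then C3-C6. By bond order is meant the Wiberg bond order in the IAO basis, by charge the IAO charge, at B3LYP-D3(BJ)/def2-SVP. For these two bonds, at the transition state of the formyl member, C3-C6 and C7-O4 are about equally far along. Setting the members side by side, the two members are about the same in the share of its change in bond order that C3-C6 has made, the share of its change in bond order that C7-O4 has made, the charge on C3, the charge on C6 and the charge on O4, all at the transition state. That leaves C7, the neighbour of the changed group: the charge on C7 at the transition state of the bromo member, -0.13 e, is more negative than that at the transition state of the formyl member, -0.10 e. On the position along the path, the transition state is central in both members.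

The products are `BrC1=CC[C@@H](Cc2ccoc2)OC1` and `O=CC1=CC[C@H](Cc2ccoc2)OC1`, each with a new six-membered ring that holds one oxygen. As for where the step ends, the reaction energy in electronic energy between the separate, relaxed molecules of the two sides at ωB97M-V/def2-TZVP//B3LYP-D3(BJ)/def2-SVP in the gas phase for the bromo member, -29.6 kcal/mol, is higher than that for the formyl member, -30.9 kcal/mol.

Last thing to check: the barriers at the level of the geometries. The barrier in electronic energy above the separated molecules at B3LYP-D3(BJ)/def2-SVP in the gas phase for the formyl member, 16.3 kcal/mol, is lower than that for the bromo member, 20.8 kcal/mol.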